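The forecaster could see the two structures, the list of bonds that change, the level and the medium, and it could see no computed number. The step as drawn: `CC(=O)c1ccc([C@H:1]([CH:8]=[CH2:6])[O:9][C:3]#[N:2])cc1>>CC(=O)c1ccc(/[CH:1]=[CH:8]/[CH2:6][N:2]=[C:3]=[O:9])cc1`. As drawn, from left to right, this step is a [3,3]-sigmatropic rearrangement of an allylic cyanate or thiocyanate to an isocyanate or isothiocyanate.

Reading the drawing first: C1 carries the aryl ring, the vinyl end C8 and C6, and the oxygen O9 of the cyanate, and the ring has an acetyl group para to C1. N2 is the nitrogen of the cyano group and C6 is the terminal alkene carbon. N2-C6 forms and O9-C1 breaks. C8-C6 drops to a single bond and C1-C8 rises to a double bond, while N2-C3 drops to a double bond and C3-O9 rises to a double bond as the cyano group becomes the isocyanate group.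

Now the reasoning from those structures. The forecaster reasoned that the aryl ring would spread out the positive charge developing on C1 as the carbon-oxygen bond stretched. It expected the acetyl group to blunt that benefit slightly. The forecaster argued that the new C1-C8 double bond would be conjugated with the ring and that part of this driving force would be felt at the transition state. The forecaster assumed that turning the cyanate into the isocyanate would release plenty of energy, and it inferred a barrier value from all of these points.

For the geometry, the forecaster expected a stretched O9-C1 bond, helped along by the benzylic position. It expected N2-C6 to be slightly longer, since a linear nitrogen would have to bend. The forecaster concluded that both partial bonds would lie away from full bond lengths, and it concluded that the transition state would be central.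

Energies next. From here on, energies are given in electronic energy at ωB97M-V/def2-TZVP//B3LYP-D3(BJ)/def2-SVP in the gas phase and a barrier is counted from the reactant at its lowest located minimum, unless something else is named. The climb comes out as a barrier of 15.2 kcal/mol in electronic energy above the reactant at its lowest located minimum at ωB97M-V/def2-TZVP//B3LYP-D3(BJ)/def2-SVP in the gas phase. The blind forecast of 22.0 kcal/mol for the barrier in electronic energy above the reactant at its lowest located minimum at ωB97M-V/def2-TZVP//B3LYP-D3(BJ)/def2-SVP in the gas phase turned out 6.8 kcal/mol too high. Past the top, the calculation gives a -29.1 kcal/mol reaction energy in electronic energy between the reactant and the product, each at its lowest located minimum at ωB97M-V/def2-TZVP//B3LYP-D3(BJ)/def2-SVP in the gas phase. Between reactant and product, the path has a single stage.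

The top of that path is a saddle point with a single imaginary frequency of 205i cm-1. O9-C1 makes up 52% of the stretching of the two forming and breaking bonds in the imaginary mode, and N2-C6 makes up 48% of the stretching of the two forming and breaking bonds in the imaginary mode.

Then the geometry, taking the breaking bond to begin with. It starts with O9-C1 at 1.48 Å at the reactant end of the path. Next comes O9-C1 at 1.99 Å at the transition state. The forecast of 2.10 Å for O9-C1 turned out 0.11 Å too long, which counts as a hit. The forming bond shows N2-C6 at 2.67 Å. The forecast of 2.20 Å for N2-C6 turned out 0.47 Å too short. The path closes with N2-C6 at 1.44 Å at the product end of the path.

How far have the bonds come? Bond orders are Wiberg bond orders in the IAO basis and charges are IAO charges, at B3LYP-D3(BJ)/def2-SVP. The two drawn changes appear as O9-C1 with a bond order of 0.37 at the transition state and N2-C6 with a bond order of 0.11. On the allyl side stand C1-C8 with a bond order of 1.26 and C8-C6 with a bond order of 1.70. On the cyano side stand C3-O9 with a bond order of 1.45 and N2-C3 with a bond order of 2.46. O9-C1 stands at 56% of its change in bond order, and N2-C6 stands at 11% of its change in bond order. On average the two forming and breaking bonds stand at 34% of their change in bond order, with a synchronicity of 0.32 at the transition state. The blind forecast that the transition state would be central does not hold: this is an early transition state.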